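`C=[C:9]=[CH:8][C:2](C)(N)[O:6]C`

Two bonds carry this step: C9-O6 forms and C2-O6 breaks. Written out with its labels, the reaction is `C=[C:9]=[CH:8][C:2](C)(N)[O:6]C>>C=[C:9]([O:6]C)/[CH:8]=[C:2](/C)N`. In the reactant `C=[C:9]=[CH:8][C:2](C)(N)[O:6]C`, the methoxy oxygen O6 is attached to C2, which also holds a methyl group and an amino group. C2 is joined to C8, and C8 is joined to C9, the middle carbon of the allene unit. In the product `C=[C:9]([O:6]C)/[CH:8]=[C:2](/C)N`, O6 is attached to C9. The drawn structures show what happens to the carbon chain in between: C9-C8 drops to a single bond, and C2-C8 rises to a double bond. The methoxy group thus moves along a chain of three carbon atoms. At the saddle point the reacting atoms O6, C2, C8 and C9 form a ring of four atoms.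

What has to be known before any number can be read? A barrier is always a barrier at some level, counted from some starting point. Here is the convention: energies are given in electronic energy at B3LYP-D3(BJ)/def2-SVP in the gas phase, unless something else is named, and a barrier is counted from the minimum at the reactant end of the path. The saddle point and the minima on both sides were optimised at B3LYP-D3(BJ)/def2-SVP, and each of the other levels is a single point on those geometries.

How high is the barrier of this methoxy shift, and what does each level make of it? The answer comes level by level: on the geometries optimised at B3LYP-D3(BJ)/def2-SVP, the saddle point's and those of the minima on both sides, the barrier in electronic energy above the minimum at the reactant end of the path in the gas phase comes to 43.8 kcal/mol at B3LYP-D3(BJ)/def2-SVP, 44.4 kcal/mol at B3LYP/def2-SVP, 53.0 kcal/mol at M06-2X/def2-TZVP and 49.0 kcal/mol at ωB97M-V/def2-TZVP.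

What lies at the far end of the path? For the geometry's own level the calculation finds a -26.1 kcal/mol reaction energy in electronic energy between the minima at the two ends of the path at B3LYP-D3(BJ)/def2-SVP in the gas phase. With the dispersion term left out, the result is a -26.8 kcal/mol reaction energy in electronic energy between the minima at the two ends of the path at B3LYP/def2-SVP//B3LYP-D3(BJ)/def2-SVP in the gas phase. The next level yields a -22.1 kcal/mol reaction energy in electronic energy between the minima at the two ends of the path at M06-2X/def2-TZVP//B3LYP-D3(BJ)/def2-SVP in the gas phase. The remaining one has a -21.4 kcal/mol reaction energy in electronic energy between the minima at the two ends of the path at ωB97M-V/def2-TZVP//B3LYP-D3(BJ)/def2-SVP in the gas phase.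

How much of the barrier belongs to the dispersion term? As computed, at B3LYP-D3(BJ)/def2-SVP, in electronic energy, the D3(BJ) dispersion term moves the barrier, counted from the minimum at the reactant end of the path, by 0.6 kcal/mol, which counts as about the same.

How large is the distance between the geometry's own level and the two others? For the one, in electronic energy in the gas phase, the change from B3LYP-D3(BJ)/def2-SVP to M06-2X/def2-TZVP//B3LYP-D3(BJ)/def2-SVP raises the barrier, counted from the minimum at the reactant end of the path, by 9.2 kcal/mol. For the other, in electronic energy in the gas phase, the change from B3LYP-D3(BJ)/def2-SVP to ωB97M-V/def2-TZVP//B3LYP-D3(BJ)/def2-SVP raises the barrier, counted from the minimum at the reactant end of the path, by 5.2 kcal/mol.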